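`O=[C:5]([N:3]=[N+:8]=[N-:9])[c:7]1cccc(-c2ccccc2Cl)c1`

Notes to self, starting at the reacting atoms. C5 is a carbonyl carbon with three neighbours: its oxygen, the ring carbon C7, and N3, the near end of an azide chain. That chain runs N3, N8, N9, with a formal plus charge on N8 and a formal minus charge on N9. C7 belongs to a benzene ring, and meta to C7 that ring carries an ortho-chlorophenyl group. The reaction as drawn: `O=[C:5]([N:3]=[N+:8]=[N-:9])[c:7]1cccc(-c2ccccc2Cl)c1>>[N:9]#[N:8].O=[C:5]=[N:3][c:7]1cccc(-c2ccccc2Cl)c1`. As drawn, from left to right, this step is a Curtius rearrangement.

The left side holds one molecule, an acyl azide on a biaryl skeleton. The right side holds two: dinitrogen, made of N8 and N9, and an aryl isocyanate, in which N3 stands between C5 and C7. In the reactant, N3 has a single bond to C5, a double bond to N8 and no bond to C7. C7-N3 is the new bond. C7-C5 is lost, and N3-N8 breaks. C7 leaves its partner C5 and ends up on N3, and N8 and N9 leave as a separate molecule. C5-N3 rises to a double bond, and C5 ends with two neighbours, each joined to it by a double bond: its oxygen and N3. N8-N9 rises to a triple bond, and neither atom of the dinitrogen carries a formal charge. None of the five reacting atoms carries a hydrogen, and the chlorine sits on the ring carbon next to the link between the two rings.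

One set of geometries, optimised at B3LYP-D3(BJ)/def2-SVP, serves both levels; all energies are electronic energies in the gas phase; a reaction energy is the difference between the separate, relaxed molecules of the two sides. This step's reaction energy is -43.9 kcal/mol at B3LYP-D3(BJ)/def2-SVP and -48.5 kcal/mol at B3LYP-D3(BJ)/def2-TZVP: the reaction energy shifts by -4.6 kcal/mol. In this class, with 224 steps counted, the median shift is -4.8 kcal/mol, with eight of ten between -5.4 kcal/mol and -4.5 kcal/mol; this step is among those counted and lies inside that span. As to a further step of the class, its reaction energy at B3LYP-D3(BJ)/def2-SVP less 4.8 kcal/mol stands for the one at B3LYP-D3(BJ)/def2-TZVP, usually to within 0.6 kcal/mol (how far the span above reaches from its median); that margin is on the change of level alone. This step by the rule: -43.9 kcal/mol less 4.8 kcal/mol comes to -48.7 kcal/mol; the value computed at B3LYP-D3(BJ)/def2-TZVP is -48.5 kcal/mol; the difference, 0.2 kcal/mol, is inside the margin.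

How often such an estimate holds was counted on some computed cases of the class; for further cases it may hold less often.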